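`CO[C:4](C)([C-:7]=[NH2+:5])[C:1](C)=O`

C7-C1 has to be made and C4-C1 has to be broken in `CO[C:4](C)([C-:7]=[NH2+:5])[C:1](C)=O>>CO/[C:4](C)=[C:7](/[C:1](C)=O)[NH2:5]`. A carbon-carbon bond forms, a carbon-carbon bond breaks, a carbon-carbon single bond becomes a double bond and a carbon-nitrogen double bond becomes a single bond: this step and the other members of its class, steps that start from one molecule, taken from a public data set and computed anew, share this pattern of bonds. The sorting looks at the changing bonds and at which of them share an atom, at nothing beyond in the molecule; the members hold up to 10 non-hydrogen atoms.

What is the starting molecule? It is an open chain with no ring as drawn. C4 is a quaternary carbon that bears a methoxy group, a methyl group, C1 and C7. C1 is the carbonyl carbon of an acetyl group. C7 has two neighbours, C4 and N5, and carries no hydrogen. It is double-bonded to N5, which bears two hydrogens. The drawing places a formal negative charge on C7 and a formal positive charge on N5, and the molecule as a whole is neutral.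

Where does the acetyl group end up? It passes from C4 to C7. At the saddle point C1, C4 and C7 form a three-membered ring, and N5 lies outside it.

What is new in the product? C7-N5 drops to a single bond and C4-C7 rises to a double bond. N5 is now a neutral amino group. One end of the new double bond, C4, bears the methoxy and methyl groups; the other, C7, bears the acetyl and amino groups.

The geometries come from B3LYP-D3(BJ)/def2-SVP; the barriers, electronic energies in the gas phase, count from the minimum at the reactant end of the path. Between M06-2X/def2-TZVP and ωB97M-V/def2-TZVP this step's barrier moves by +1.6 kcal/mol: from 19.2 kcal/mol to 20.8 kcal/mol. Eight of ten of the 137 steps of its class computed alike show a move between +1.2 kcal/mol and +2.8 kcal/mol, with a median of +2.1 kcal/mol: this step lies inside that span. What to allow for on a next step of this class computed alike: 0.9 kcal/mol around the barrier at M06-2X/def2-TZVP with the class's median added, as in eight of ten or more of these steps. With nothing added this step's barriers at M06-2X/def2-TZVP and at ωB97M-V/def2-TZVP lie 1.6 kcal/mol apart; the class's median added gives a sum of 21.3 kcal/mol, 0.5 kcal/mol away: within the allowance. The 137 steps counted include this step.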